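`C[C@H]1CC[C@@H]2[C@](C)(CO)[C@H](O)CC[C@@]2(C)[C@@H]1CCC[C:3](C)=[O:7].[IrH+:1]<-1<-2<-3<-4<-5([N:5](CC[NH2:4]5)S(=O)(c5ccc(C)cc5)=O)<-[cH]5[cH-]4[cH]1[cH]2[cH]35`

The organic partner is a ketone: C3 carries O7 and a methyl group, and a methylene chain ties C3 to a pair of fused six-membered rings bearing a hydroxyl and a hydroxymethyl group. Here it sits with an iridium complex: `C[C@H]1CC[C@@H]2[C@](C)(CO)[C@H](O)CC[C@@]2(C)[C@@H]1CCC[C:3](C)=[O:7].[IrH+:1]<-1<-2<-3<-4<-5([N:5](CC[NH2:4]5)S(=O)(c5ccc(C)cc5)=O)<-[cH]5[cH-]4[cH]1[cH]2[cH]35>>C[C@H]1CC[C@@H]2[C@](C)(CO)[C@H](O)CC[C@@]2(C)[C@@H]1CCC[C@@H:3](C)[OH:7].[Ir+:1]<-1<-2<-3<-45([N:5](CC[NH:4]5)S(=O)(c5ccc(cc5)C)=O)<-[cH]5[cH]4[cH]1[cH-]2[cH]35`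

The step is the reduction of a carbonyl group by an iridium hydride and the amine bound beside it. At the start Ir1 holds cyclopentadienyl and a tosylated ethylenediamine. H1 sits on Ir1 and H4 on N4, the sulfonyl group sits on N5, and an ethylene bridge joins the nitrogens, forming a five-membered ring with Ir1. The geometries and energies come from OrbMol v2, which is a neural network potential. The charges drawn on the metal and on its ring cancel, and the complex is neutral. The two molecules make up a single complex at the start and at the end. By the drawing, C3-H1 and O7-H4 form, and Ir1-H1 and N4-H4 break. The ketone becomes a secondary alcohol, the end drawing gives C3 a defined configuration, and the ring hydroxyl and the hydroxymethyl group take no part in the drawn change.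

How far has H1 travelled at the top of the path, and does H4 move with it? What becomes of the bond between C3 and O7, and of the nitrogens on Ir1? What does the climb cost, and where does it end?

Follow H1 first. Ir1-H1 runs from 1.58 Å in the first minimum to 1.82 Å in the transition state. C3-H1 is 1.25 Å in the transition structure and 1.10 Å in the second minimum. The hydride still bridges metal and carbon at the saddle point, nearer to carbon, while the proton is on the move. At the saddle point the angle Ir1-H1-C3 comes to 149°. Then take H4. N4-H4 is 1.02 Å in the first minimum and 1.25 Å in the transition structure. The angle N4-H4-O7 is 164° at the transition state. The saddle-point length of O7-H4 is left out, as the method fixes it less well. In the second minimum O7-H4 measures 0.97 Å. The frame around these atoms comes next. O7-C3 is 1.22 Å in the first minimum, 1.33 Å in the transition structure and 1.42 Å in the second minimum. At the saddle point Ir1-N4 measures 2.08 Å; it is 2.14 Å in the first minimum and 1.92 Å in the second minimum. In the first minimum Ir1-N5 is 2.12 Å, at the saddle point 2.09 Å, in the second minimum 2.04 Å.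

Now the energies. OrbMol v2 approximates ωB97M-V/def2-TZVPD; a small network taught at this level on like steps corrected its electronic energies. Electronic energies contain no zero-point energy, and a hydrogen moves in this step. Values are gas-phase electronic energy, measured from the starting form. The path crosses a saddle point 22.7 kcal/mol above the start. Only one starting conformer and arrangement of the partners was followed. The end lies 4.3 kcal/mol above the start, leaving 18.4 kcal/mol for the reverse step. This is one step of the cycle, from a complex treated as already formed.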